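Look first at what sits around the reacting atoms in `Clc1ccccc1[CH2:9]/[CH:5]=[CH:2]\[CH:4]=[CH2:6]`. C9 is a saturated carbon that bears H9, and it is joined on one side to a ring carrying a chlorine next to the point of attachment, on the other side to C5. From C5 a chain of two double bonds runs through C2 and C4 to the open end, C6. In `Clc1ccccc1/[CH:9]=[CH:5]/[CH:2]=[CH:4]\[CH3:6]` the hydrogen stands on C6. What has to happen? H9-C9 breaks and H9-C6 forms. C9-C5 rises to a double bond, C5-C2 drops to a single bond, C2-C4 rises to a double bond, and C4-C6 drops to a single bond.

How high would you put the climb from the drawings alone? A forecaster reasoned that a strong bond to hydrogen would have to be largely given up while the new one is only partly made. It reasoned that the ring next to C9 should take up some of the radical-like character there, and it thought that this should bring the barrier somewhat below that of a plain diene. The product was expected to lie below the reactant, since the forecaster thought that the ring would then be conjugated with both double bonds and that C6 would end as a methyl group on a more substituted alkene.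

Now you need a convention: the level is ωB97M-V/def2-TZVP//B3LYP-D3(BJ)/def2-SVP in the gas phase and the energies are given in electronic energy, unless something else is named; a barrier is counted from the reactant at its lowest located minimum. For this saddle point the calculation finds a barrier in electronic energy above the reactant at its lowest located minimum at ωB97M-V/def2-TZVP//B3LYP-D3(BJ)/def2-SVP in the gas phase that comes to 35.9 kcal/mol. On the height of the climb, the blind forecast of 34.0 kcal/mol for the barrier in electronic energy above the reactant at its lowest located minimum at ωB97M-V/def2-TZVP//B3LYP-D3(BJ)/def2-SVP in the gas phase came out 1.9 kcal/mol too low, which counts as a hit. The blind forecast of -7.0 kcal/mol for the reaction energy in electronic energy between the separate, relaxed molecules of the two sides at ωB97M-V/def2-TZVP//B3LYP-D3(BJ)/def2-SVP in the gas phase came out 3.5 kcal/mol too low.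

Is that the only number you can call the barrier? Zero-point energy is the vibrational energy that a molecule keeps even in its lowest vibrational state. With it included, going from electronic energy to electronic energy with zero-point energy at B3LYP-D3(BJ)/def2-SVP in the gas phase lowers the barrier, counted from the reactant at its lowest located minimum, by 2.9 kcal/mol. As for the enthalpy, going from electronic energy to enthalpy at B3LYP-D3(BJ)/def2-SVP in the gas phase lowers the barrier, counted from the reactant at its lowest located minimum, by 3.5 kcal/mol. The harmonic free energy comes next: going from electronic energy to free energy (harmonic, 1 atm) at B3LYP-D3(BJ)/def2-SVP in the gas phase lowers the barrier, counted from the reactant at its lowest located minimum, by 2.1 kcal/mol. With the low modes treated after Grimme and the standard state changed, you arrive at a barrier in free energy (low modes after Grimme, 1 M) above the reactant at its lowest located minimum at ωB97M-V/def2-TZVP//B3LYP-D3(BJ)/def2-SVP in the gas phase that comes to 33.6 kcal/mol.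

And from where do you count? Start at the other zero and the same saddle point has a barrier in electronic energy above the minimum at the reactant end of the path at ωB97M-V/def2-TZVP//B3LYP-D3(BJ)/def2-SVP in the gas phase that comes to 32.9 kcal/mol.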